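What happens, bond by bond, when the two molecules in `CC(C)(C)[C:1]#[N+:3][CH2-:8].[CH:6]#[CH:5]>>CC(C)(C)[C:1]1=[N:3][CH2:8][CH:5]=[CH:6]1` react?

Two bonds have to be made, C1-C6 and C8-C5, and as drawn none has to be broken. C6-C5, the triple bond of the alkyne, drops to a double bond, and so does the C1-N3 triple bond.

Now take the partners one at a time. In `CC(C)(C)[C:1]#[N+:3][CH2-:8]`, C1 carries the tert-butyl group and is joined by a triple bond to N3, which bears a formal positive charge. N3 is joined in turn to C8, a methylene end with a formal negative charge. So the chain C1, N3, C8 has a carbon at each end. In `[CH:6]#[CH:5]`, C5 and C6 are the two carbons of the triple bond, and each carries one hydrogen. Each end of the chain has to bond to one of these carbons: C1 to C6 and C8 to C5.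

The drawn product, `CC(C)(C)[C:1]1=[N:3][CH2:8][CH:5]=[CH:6]1`, holds a five-membered ring with one nitrogen atom. Its ring runs C1, N3, C8, C5, C6 and back to C1. C1 keeps the tert-butyl group, C8 carries two hydrogens, and neither N3 nor C8 bears a formal charge any more.

As drawn, from left to right, this step is a 1,3-dipolar cycloaddition of a nitrile ylide to an alkyne.

Now we can walk the path, from the reactant end to the product end, once two matters of reading are clear. Unless the sentence names something else, read every energy as electronic energy at B3LYP-D3(BJ)/def2-SVP in the gas phase and every barrier as measured from the complex of the two partners. By bond order is meant the Wiberg bond order in the IAO basis.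

Now look at the two pairs of atoms, C1 with C6 and C8 with C5: at 1% of the stretch of the path in which the bonds change, the electronic energy at B3LYP-D3(BJ)/def2-SVP in the gas phase is 6.0 kcal/mol above the complex of the two partners, with C1-C6 at 2.72 Å (bond order 0.07), C8-C5 at 2.91 Å (0.06).

Where does the transition state lie? The transition state lies at 28% of the stretch of the path in which the bonds change.

How high is it? The calculation gives a barrier of 9.1 kcal/mol in electronic energy above the complex of the two partners at B3LYP-D3(BJ)/def2-SVP in the gas phase. Right beside it stands a barrier of 10.6 kcal/mol in electronic energy above the complex of the two partners at ωB97M-V/def2-TZVP//B3LYP-D3(BJ)/def2-SVP in the gas phase.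

How far have the two forming bonds got at that transition state? The two forming bonds have made 19% of their change in bond order at the transition state, on average: by that measure (under 40% early, over 60% late) it is early; where it lies on the way, in per cent of the stretch, is another measure. Along the path the bonds change in one stage.

Now return to C1-C6 and C8-C5 once more: at 50% of the stretch of the path in which the bonds change, the electronic energy at B3LYP-D3(BJ)/def2-SVP in the gas phase is 0.3 kcal/mol above the complex of the two partners, with C1-C6 at 2.25 Å (bond order 0.50), C8-C5 at 2.19 Å (0.53).

From the point at 50% of that stretch the energy has 90.7 kcal/mol yet to fall to the minimum at the product end of the path. The step has a reaction energy of -90.4 kcal/mol in electronic energy between the minima at the two ends of the path at B3LYP-D3(BJ)/def2-SVP in the gas phase.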